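`c1ccc([N+:7](=[CH2:3])[O-:2])cc1.O=C[CH:8]=[CH2:1]`

Let us put the common ground on the board. Both reactions start from the same molecule, `c1ccc([N+:7](=[CH2:3])[O-:2])cc1`, with O2 and C3 at the two ends of the three-atom unit around N7. Both times it meets an alkene with a methylene end, C1, and a substituted carbon, C8. In each drawing two bonds form, C3-C1 and O2-C8, and a ring of five atoms closes with N7 in it. Here is the formyl member: `c1ccc([N+:7](=[CH2:3])[O-:2])cc1.O=C[CH:8]=[CH2:1]>>O=C[C@@H:8]1[O:2][N:7](c2ccccc2)[CH2:3][CH2:1]1`. Here is the methoxy member: `c1ccc([N+:7](=[CH2:3])[O-:2])cc1.CO[CH:8]=[CH2:1]>>CO[C@H:8]1[O:2][N:7](c2ccccc2)[CH2:3][CH2:1]1`.

One thing differs between the two boards: the group on C8, formyl in one and methoxy in the other. That group sits directly on a reacting atom, the carbon that takes up the new bond to O2. So we have two questions in front of us. What does this one swap do to the barrier? And what do we find at each reacting atom when the two transition states stand side by side?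

We need energies now. Unless something else is named, an energy here is an electronic energy at ωB97M-V/def2-TZVP on geometries from B3LYP-D3(BJ)/def2-SVP in the gas phase and a barrier is counted from the separated molecules. For the barrier itself, from the formyl member to the methoxy member the barrier in electronic energy above the separated molecules at ωB97M-V/def2-TZVP//B3LYP-D3(BJ)/def2-SVP in the gas phase goes up by 2.6 kcal/mol, from 4.8 kcal/mol to 7.4 kcal/mol.

Now we turn to the two transition states. The bond orders are of Wiberg's kind, in the IAO basis and the charges are IAO charges, at B3LYP-D3(BJ)/def2-SVP. We take O2-C8 now, the bond at the carbon that carries the group, and with it C3 at the other end of the ring. The two members are about the same in the share of its change in bond order that O2-C8 has made and the charge on C3, all at the transition state.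

Then comes C3-C1, at the methylene end of the alkene. In the calculation, C3-C1 has made 42% of its change in bond order at the transition state of the formyl member, and C3-C1 has made 37% of its change in bond order at the transition state of the methoxy member. How do the two new bonds stand in the formyl member? At the transition state of the formyl member, C3-C1 is further along than O2-C8. And where on the path do these saddle points sit? The transition state is early in both members.

Where does the step end, once the ring is closed? On that, the reaction energy in electronic energy between the separate, relaxed molecules of the two sides at ωB97M-V/def2-TZVP//B3LYP-D3(BJ)/def2-SVP in the gas phase for the methoxy member, -43.4 kcal/mol, is lower than that for the formyl member, -37.3 kcal/mol. The calculation also has a second pair of barriers: the barrier in electronic energy above the separated molecules at B3LYP-D3(BJ)/def2-SVP in the gas phase for the methoxy member, 1.8 kcal/mol, is higher than that for the formyl member, -2.2 kcal/mol.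

Let us go round the reacting atoms for their charges, starting at the carbon with the group. The charge on C8 at the transition state of the methoxy member, 0.12 e, is more positive than that at the transition state of the formyl member, -0.17 e. Across the forming ring bond from it sits O2, and there the charge on O2 at the transition state of the methoxy member, -0.52 e, is more negative than that at the transition state of the formyl member, -0.43 e. One atom is left on the board, the methylene carbon of the alkene. The charge on C1 at the transition state of the formyl member, -0.26 e, is more positive than that at the transition state of the methoxy member, -0.35 e. Does that charge go along with the barrier in this pair?

In this pair the lower barrier in electronic energy above the separated molecules at ωB97M-V/def2-TZVP//B3LYP-D3(BJ)/def2-SVP in the gas phase goes with the less negative charge on C1 at the transition state.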